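At the reactant end of the path stands a free sulfonium ylide, and the case can be read from its drawing: `C[S@@+:6]([CH2-:3])[CH2:9][CH3:2]>>C[S:6][CH3:3].[CH2:9]=[CH2:2]`. Sulfur S6 carries a formal positive charge and three carbon groups: a methyl group, the methylene carbon C3 with a formal negative charge, and an ethyl group bound through C9. The carbon C2, bonded to C9, bears three hydrogens, of which one is named H2. At this end of the path H2 is bonded to C2, and C3 has two hydrogens.

As drawn, from left to right, this step is an alpha',beta elimination of a free sulfonium ylide over five centres, the ylide carbon taking the beta hydrogen, giving an alkene and a sulfide.

Comparing the two sides of the drawing gives the bonds at issue. H2-C3 forms, H2-C2 breaks and C9-S6 breaks. In the same step C2-C9 rises to a double bond. H2 passes from C2 to C3, and C3 becomes a second methyl group on S6 in the sulfide `C[S:6][CH3:3]`, whereas C9 and C2 leave as the alkene `C=C`. The methyl group already on S6 carries no drawn change.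

The drawing leaves open where the transition state lies, how high it stands and how the two bonds at H2 change relative to each other. For the numbers, energies are given in electronic energy at B3LYP-D3(BJ)/def2-SVP in the gas phase, unless something else is named, and a barrier is counted from the minimum at the reactant end of the path. Likewise, by bond order is meant the Wiberg bond order in the IAO basis. The path has a single stage.

Where on that path does the transition state lie? The transition state comes at 47% of the stretch of the path in which the bonds change. The atoms to watch there are H2 with its neighbours C2 and C3, and the pair C9 and S6. On the computed path, 47% into the stretch of the path in which the bonds change, the electronic energy at B3LYP-D3(BJ)/def2-SVP in the gas phase stands at 10.4 kcal/mol above the minimum at the reactant end of the path; H2-C3 is 1.67 Å long (bond order 0.29), H2-C2 is 1.24 Å long (0.66), C9-S6 is 2.34 Å long (0.43).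

How high is the barrier? The computed climb is a 10.4 kcal/mol barrier in electronic energy above the minimum at the reactant end of the path at B3LYP-D3(BJ)/def2-SVP in the gas phase. Beside it stands a 19.3 kcal/mol barrier in electronic energy above the minimum at the reactant end of the path at ωB97M-V/def2-TZVP//B3LYP-D3(BJ)/def2-SVP in the gas phase.

How far have H2-C3, H2-C2 and C9-S6 come in bond order at the transition state? The three forming and breaking bonds have made 35% of their change in bond order at the transition state, on average: by that measure (under 40% early, over 60% late) it is early; where it lies on the way, in per cent of the stretch, is another measure.

Do H2-C2 and H2-C3 change together or one after the other? Along the path H2-C2 and H2-C3 change together. H2-C2 and H2-C3 are about equally far along at the transition state.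

Then attention returns to H2-C3, H2-C2 and C9-S6 on the product side of the saddle point. Next on the path, 96% into the stretch of the path in which the bonds change, the electronic energy at B3LYP-D3(BJ)/def2-SVP in the gas phase stands at 23.0 kcal/mol below the minimum at the reactant end of the path; H2-C3 is 1.10 Å long (bond order 0.92), H2-C2 is 2.12 Å long (0.04), C9-S6 is 2.70 Å long (0.09). The point at 96% of that stretch is not the path's end: its energy stands 9.6 kcal/mol above the minimum at the product end of the path. For the step as drawn, the calculation gives a -32.6 kcal/mol reaction energy in electronic energy between the minima at the two ends of the path at B3LYP-D3(BJ)/def2-SVP in the gas phase.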